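`C1CO[B:8]([CH2:4][CH:3]=[CH2:6])O1.c1csc([CH:1]=[O:5])c1`

C6-C1 and B8-O5 are the bonds to be made and C4-B8 is the bond to be broken in the step `C1CO[B:8]([CH2:4][CH:3]=[CH2:6])O1.c1csc([CH:1]=[O:5])c1>>c1csc([C@H:1]([CH2:6][CH:3]=[CH2:4])[O:5][B:8]2OCCO2)c1`.

The step drawn here, read from left to right, is an allylboration of an aldehyde.

What stands on the left? One molecule is an allyl boronic ester, `[CH2:6]=[CH:3][CH2:4][B:8]1OCCO1`. Its boron atom B8 belongs to a five-membered ring with two oxygen atoms and an ethylene bridge, and it bears the allyl group through the methylene carbon C4. The allyl chain runs from C4 through C3 to the terminal methylene carbon C6, with its double bond between C3 and C6. The other molecule, `[O:5]=[CH:1]c1cccs1`, is a thiophene ring bearing an aldehyde group at the carbon next to sulfur. C1 is the aldehyde carbon and O5 is its oxygen.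

What stands on the right? A single molecule, `[CH2:4]=[CH:3][CH2:6][C@H:1]([O:5][B:8]1OCCO1)c1cccs1`, a borate ester in which O5 links B8 to C1.

Which end of the allyl chain ends up on C1? It is C6, the end remote from boron, while C4 is the atom that parts from B8. The chain is therefore attached to C1 through the opposite end from the one it held on boron. C6-C3 drops to a single bond, and C3-C4 rises to a double bond, which places the terminal alkene at C4. O5-C1 drops to a single bond.

What does C1 become? In the product C1 is a stereocentre, drawn with one defined configuration.

Each reaction energy is the difference between the separate, relaxed molecules of the two sides: what the product side has, less what the reactant side has; in this class two molecules become one; geometries, harmonic frequencies and energies are all computed at B3LYP-D3(BJ)/def2-SVP in the gas phase. This step's reaction energy is -37.6 kcal/mol in electronic energy and -34.2 kcal/mol with zero-point energy: a correction of +3.4 kcal/mol. Every vibration keeps some energy even at absolute zero, its zero-point energy; one molecule made from two has more vibrations than the two had together. Whatever the class, over 22,029 computed steps in which two molecules become one, the largest with 28 non-hydrogen atoms, the median correction is +4.5 kcal/mol, four in five from +3.4 kcal/mol to +5.6 kcal/mol; for a similar step of a class not counted here: add 4.5 kcal/mol to its electronic reaction energy; margin 1.1 kcal/mol. That margin comes from the classes counted, most of them cycloadditions, and holds less often outside them. In this one class 98 steps are counted: median correction +4.0 kcal/mol, four fifths of them between +3.3 kcal/mol and +4.6 kcal/mol; this step's own correction lies inside that range. Knowing the class sharpens the estimate: add 4.0 kcal/mol to the electronic reaction energy of a further step to reach the one with zero-point energy, margin 0.7 kcal/mol, that range's farthest reach from its median; such a margin covers the correction alone and says nothing of how accurate either reaction energy is. This step by the coarser rule: -33.1 kcal/mol, against -34.2 kcal/mol from the calculation, a gap of 1.1 kcal/mol, inside that rule's margin of 1.1 kcal/mol. The class's rule yields -37.6 kcal/mol plus 4.0 kcal/mol, that is -33.6 kcal/mol, and leaves 0.6 kcal/mol to the computed -34.2 kcal/mol: inside the class's margin of 0.7 kcal/mol; on this step the class's rule is the closer of the two.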